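As drawn, the reactant `C/[CH:8]=[CH:2]/[CH2:7][CH2:6]/[CH:3]=[CH:5]/C1OCCO1` is a chain of six reacting carbons with a double bond at either end of a saturated two-carbon link. C8 carries a methyl group, and C5 carries the acetal carbon of a five-membered ring with two oxygen atoms. C7 and C6 are the methylene carbons of the link. On the way to `C[C@@H:8]([CH:2]=[CH2:7])[C@H:5](C1OCCO1)[CH:3]=[CH2:6]`, C8-C5 forms and C7-C6 breaks. C2-C7 rises to a double bond, C6-C3 rises to a double bond, C8-C2 drops to a single bond, and C3-C5 drops to a single bond. In the product both alkenes end in a methylene group, and C8 and C5 are adjacent stereocentres. At the transition state the reacting atoms form a ring of six atoms, in the boat shape.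

The forecaster reasoned that the two groups on the bond-forming carbons would stabilise the delocalised transition state and take something off the barrier of the unsubstituted diene. It thought that the acetal carbon would act as an ordinary alkyl group. The forecaster expected the eclipsed boat arrangement to cost much more than the chair, so that the net barrier should lie above the chair value of the parent. For the reaction energy, the forecaster argued that two disubstituted alkenes would be exchanged for two monosubstituted ones at a cost, and that added branching would return only part of it.

For what comes next, energies are given in electronic energy at ωB97M-V/def2-TZVP//B3LYP-D3(BJ)/def2-SVP in the gas phase, unless something else is named, and a barrier is counted from the reactant at its lowest located minimum. For this saddle point the calculation gives a 49.6 kcal/mol barrier in electronic energy above the reactant at its lowest located minimum at ωB97M-V/def2-TZVP//B3LYP-D3(BJ)/def2-SVP in the gas phase. The blind forecast of 41.0 kcal/mol for the barrier in electronic energy above the reactant at its lowest located minimum at ωB97M-V/def2-TZVP//B3LYP-D3(BJ)/def2-SVP in the gas phase was 8.6 kcal/mol too low. Across the step, the two sides are separated by a reaction energy in electronic energy between the separate, relaxed molecules of the two sides at ωB97M-V/def2-TZVP//B3LYP-D3(BJ)/def2-SVP in the gas phase that comes to 1.3 kcal/mol. On the balance between the two sides, the blind forecast of 5.0 kcal/mol for the reaction energy in electronic energy between the separate, relaxed molecules of the two sides at ωB97M-V/def2-TZVP//B3LYP-D3(BJ)/def2-SVP in the gas phase was 3.7 kcal/mol too high.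

The same barrier can be quoted at other levels: with the saddle point and the minima on both sides kept as optimised at B3LYP-D3(BJ)/def2-SVP, the barrier in electronic energy above the reactant at its lowest located minimum in the gas phase comes to 41.7 kcal/mol at B3LYP-D3(BJ)/def2-SVP, 45.4 kcal/mol at B3LYP/6-31G(d), 47.5 kcal/mol at M06-2X/6-311+G(d,p), 49.9 kcal/mol at ωB97X-D/6-311+G(d,p) and 49.6 kcal/mol at ωB97M-V/def2-TZVP. Against the level of the geometry, in electronic energy in the gas phase, the change from B3LYP-D3(BJ)/def2-SVP to B3LYP/6-31G(d)//B3LYP-D3(BJ)/def2-SVP raises the barrier, counted from the reactant at its lowest located minimum, by 3.7 kcal/mol. Likewise, in electronic energy in the gas phase, the change from B3LYP-D3(BJ)/def2-SVP to M06-2X/6-311+G(d,p)//B3LYP-D3(BJ)/def2-SVP raises the barrier, counted from the reactant at its lowest located minimum, by 5.8 kcal/mol. Finally among the levels, in electronic energy in the gas phase, the change from B3LYP-D3(BJ)/def2-SVP to ωB97X-D/6-311+G(d,p)//B3LYP-D3(BJ)/def2-SVP raises the barrier, counted from the reactant at its lowest located minimum, by 8.1 kcal/mol.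

The medium is the remaining setting. For toluene, going from the gas phase to a conductor-like polarizable continuum model of toluene at B3LYP-D3(BJ)/def2-SVP, in electronic energy, moves the barrier, counted from the reactant at its lowest located minimum, by 0.2 kcal/mol, which counts as about the same, and going from the gas phase to the SMD (solvation model based on density) continuum model of toluene at B3LYP-D3(BJ)/def2-SVP, in electronic energy, moves the barrier, counted from the reactant at its lowest located minimum, by 0.7 kcal/mol, which counts as about the same. For acetonitrile, going from the gas phase to a conductor-like polarizable continuum model of acetonitrile at B3LYP-D3(BJ)/def2-SVP, in electronic energy, moves the barrier, counted from the reactant at its lowest located minimum, by 0.4 kcal/mol, which counts as about the same, and going from the gas phase to the SMD (solvation model based on density) continuum model of acetonitrile at B3LYP-D3(BJ)/def2-SVP, in electronic energy, moves the barrier, counted from the reactant at its lowest located minimum, by 0.2 kcal/mol, which counts as about the same.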